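`C/[N+:6]([CH2-:8])=[CH:9]/C#N.CN(C)[CH:7]=[CH2:3]`

Which bonds have to be made and which broken, atom by atom, can be read from the labels on C3, C7, C8 and C9 in `C/[N+:6]([CH2-:8])=[CH:9]/C#N.CN(C)[CH:7]=[CH2:3]>>CN(C)[C@@H:7]1[CH2:8][N:6](C)[C@@H:9](C#N)[CH2:3]1`. As drawn, from left to right, this step is a 1,3-dipolar cycloaddition of an azomethine ylide to an alkene. Two new bonds are needed, C9-C3 and C8-C7, both between carbon atoms, and each joins one molecule to the other. Nothing is lost from either molecule: every atom of both reactants ends up in the one product. The azomethine ylide `[CH2-:8]/[N+:6](C)=[CH:9]\C#N` has its three reacting atoms in a row. C8 is a methylene end with a formal negative charge, bonded to N6. N6 carries the formal positive charge and a methyl group, and a double bond links it to C9. C9 holds one hydrogen and a cyano group. In the alkene `[CH2:3]=[CH:7]N(C)C`, C3 and C7 share the double bond. C3 is a bare methylene end with two hydrogens, while C7 has one hydrogen and a dimethylamino group. The labels pair the ends this way: C9, the carbon with the cyano group, bonds to the unsubstituted C3, and C8 bonds to C7, the carbon with the dimethylamino group. C3-C7 drops to a single bond, and so does N6-C9. The product `CN(C)[C@H:7]1[CH2:3][C@H:9](C#N)[N:6](C)[CH2:8]1` is a saturated five-membered ring, running C7, C8, N6, C9, C3 and back to C7. The formal charges of the ylide are gone, N6 is a neutral ring nitrogen with its methyl group, and C7 and C9 are drawn as stereocentres. The computed transition state has the endo shape. Barriers from the separated molecules, in electronic energy, in the gas phase, on geometries optimised at B3LYP-D3(BJ)/def2-SVP. The barrier of this step: 6.1 kcal/mol at B3LYP-D3(BJ)/def2-SVP; 9.8 kcal/mol at B3LYP-D3(BJ)/def2-TZVP; the move, +3.7 kcal/mol. The class's own record, 61 steps computed alike: a median move of +3.4 kcal/mol, eight of ten from +2.9 kcal/mol to +4.0 kcal/mol: this step lies inside that span. A next step of this class computed alike: its barrier at B3LYP-D3(BJ)/def2-SVP plus the class's median, give or take 0.6 kcal/mol, is what to expect at B3LYP-D3(BJ)/def2-TZVP: it held in eight of ten or more of these steps. On this step itself 6.1 kcal/mol with the median added gives 9.5 kcal/mol, 0.3 kcal/mol from the 9.8 kcal/mol at B3LYP-D3(BJ)/def2-TZVP: within that allowance.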